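At the reactant end of the path, before any bond has started to change, two separate molecules stand apart. The step as drawn is `C[c:9]1[n:5][cH:6][cH:2][n:11][n:1]1.COC(=O)[C:10](CO)=[CH2:3]>>COC(=O)[C@@:10]1(CO)[C@H:2]2[CH:6]=[N:5][C@:9](C)([N:1]=[N:11]2)[CH2:3]1`. The step drawn here, read from left to right, is a Diels-Alder reaction of an azine with an alkene.

The azine is `C[c:9]1[n:5][cH:6][cH:2][n:11][n:1]1`, a six-membered ring of three nitrogen and three carbon atoms. Counted round the ring from the carbon that carries the methyl group, the labels run C9, N5, C6, C2, N11, N1, and N1 is bonded back to C9. C9 therefore has a ring nitrogen on each side, while N1 and N11 are directly bonded neighbours. C6 and C2 each carry one hydrogen, and C2 has N11 as its other ring neighbour. C9 and C2 are linked through the ring by two paths of two atoms each: N1 and N11 on one path, N5 and C6 on the other. The alkene is `[CH2:3]=[C:10](CO)C(=O)OC`. Its double bond C3-C10 runs from a methylene end, C3, to C10, which carries no hydrogen and bears two groups, a methyl ester group and a hydroxymethyl group.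

Two bonds form. C9-C3 joins the methyl-bearing ring carbon to the methylene end, and C2-C10 joins the hydrogen-bearing ring carbon C2 to the carbon with the two groups. C3-C10 drops to a single bond. The ring of the azine is rewritten as well: C9-N1, N11-C2, C9-N5 and C6-C2 each drop to a single bond, N1-N11 rises to a double bond, and N5-C6 rises to a double bond. The product is `COC(=O)[C@:10]1(CO)[CH2:3][C@:9]2(C)[N:5]=[CH:6][C@H:2]1[N:11]=[N:1]2`, and it holds every atom of the two molecules. C9 and C2 are now its bridgehead atoms, joined by three bridges of two atoms each: N1 and N11, N5 and C6, C3 and C10. C9 bears the methyl group, N1, N5 and C3. C2 keeps its hydrogen and bears N11, C6 and C10. C10 bears the ester group, the hydroxymethyl group, C2 and C3.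

Energies are electronic, at B3LYP-D3(BJ)/def2-SVP in the gas phase, counted from the complex of the two partners; how far a bond has come means the share made of its change in Wiberg bond order between the path's two ends. 23.5 kcal/mol up to the saddle point, -5.3 kcal/mol from end to end of the path. The saddle point in numbers: C9-C3 2.05 Å (bond order 0.45) and C2-C10 2.18 Å (bond order 0.36). 43%: so far, on the mean, the two forming bonds have come at the saddle point; over 422 steps of the class, computed alike, the median is 42%, and the middle eight tenths run from 39% to 45%: this step lies inside that span. Up to a reaction energy of -5.7 kcal/mol, their median, these steps make up the more downhill half, with saddle points at a median of 41%; the other half at 44%: in this class the bonds have come less far at the saddle points of the more downhill steps; this step is of the less downhill half. Taken class by class, 167 classes computed alike: the classes' saddle points lie at a median of 26% in the third with the most downhill median reaction energies (-107.9 kcal/mol to -35.0 kcal/mol), 39% in the middle third, 51% in the third at the uphill end (-7.8 kcal/mol to +38.4 kcal/mol); this step's class, at -5.7 kcal/mol, belongs to the last third; for related steps textbooks know this direction, the more downhill the earlier the saddle point, as the Hammond postulate. Within 3 points of the median of this step's class: there lie eight of ten or more of its steps, and so much a next step of the class has to allow for; less far the more downhill that next step is. For steps of this kind the more reliable ωB97M-V/def2-TZVP puts the reaction energy about 6 kcal/mol lower than B3LYP-D3(BJ)/def2-SVP does, which would make it about -11 kcal/mol for this step. At ωB97M-V/def2-TZVP the median reaction energy for this step's class would be about -12 kcal/mol in place of -5.7 kcal/mol.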